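In the diene `Br[C:2]([CH:8]=[CH2:7])=[CH2:1]` a bromine sits on C2, next to the methylene end C1, and C7 at the other end is a plain methylene. In the dienophile `C[C:3](C)=[CH:5]C(=O)C(F)(F)F` two methyl groups sit on C3 and a trifluoroacetyl group sits on C5. The drawn product is `C[C:3]1(C)[CH2:7][CH:8]=[C:2](Br)[CH2:1][C@@H:5]1C(=O)C(F)(F)F`. Two bonds form, C7-C3 and C1-C5, so a six-membered ring closes. C8-C2 rises to a double bond. C7-C8, C2-C1 and C3-C5 each drop to a single bond. The step drawn here, read from left to right, is a Diels-Alder reaction.

The forecaster reasoned that the trifluoroacetyl group on C5 would make this alkene the electron-poor partner. The forecaster argued that the two methyl groups on C3 would work against the reaction, since C3 would become a quaternary carbon. The barrier was expected to lie above that of an activated dienophile lacking those methyl groups. A strongly downhill reaction was expected, since two pi bonds would become sigma bonds. The forecaster reasoned that the quaternary centre, the lost enone conjugation and the gem-dimethyl groups would trim that gain.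

For what follows, energies are given in electronic energy at ωB97M-V/def2-TZVP//B3LYP-D3(BJ)/def2-SVP in the gas phase and a barrier is counted from the separated molecules, unless something else is named. The calculation gives a barrier that comes to 20.9 kcal/mol in electronic energy above the separated molecules at ωB97M-V/def2-TZVP//B3LYP-D3(BJ)/def2-SVP in the gas phase. The blind forecast of 23.0 kcal/mol for the barrier in electronic energy above the separated molecules at ωB97M-V/def2-TZVP//B3LYP-D3(BJ)/def2-SVP in the gas phase proved 2.1 kcal/mol too high.

The same saddle point has several barriers, one for each kind of energy. Zero-point energy comes next, with a barrier that comes to 22.9 kcal/mol in electronic energy with zero-point energy above the separated molecules at ωB97M-V/def2-TZVP//B3LYP-D3(BJ)/def2-SVP in the gas phase. Enthalpy then yields a barrier that comes to 22.1 kcal/mol in enthalpy above the separated molecules at ωB97M-V/def2-TZVP//B3LYP-D3(BJ)/def2-SVP in the gas phase. The step to free energy brings a barrier that comes to 37.0 kcal/mol in free energy (harmonic, 1 atm) above the separated molecules at ωB97M-V/def2-TZVP//B3LYP-D3(BJ)/def2-SVP in the gas phase.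

The treatment of low modes after Grimme places each vibration's entropy between that of a harmonic oscillator and that of a free rotor, closer to the rotor the softer the vibration, while zero-point energy and enthalpy stay harmonic. This treatment yields a barrier that comes to 37.8 kcal/mol in free energy (low modes after Grimme, 1 atm) above the separated molecules at ωB97M-V/def2-TZVP//B3LYP-D3(BJ)/def2-SVP in the gas phase. The last variation is the standard state. The harmonic treatment then has a barrier that comes to 35.1 kcal/mol in free energy (harmonic, 1 M) above the separated molecules at ωB97M-V/def2-TZVP//B3LYP-D3(BJ)/def2-SVP in the gas phase. The treatment after Grimme has a barrier that comes to 35.9 kcal/mol in free energy (low modes after Grimme, 1 M) above the separated molecules at ωB97M-V/def2-TZVP//B3LYP-D3(BJ)/def2-SVP in the gas phase.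

The step leads to the product. The path ends with a reaction energy of -38.1 kcal/mol in electronic energy between the minima at the two ends of the path at ωB97M-V/def2-TZVP//B3LYP-D3(BJ)/def2-SVP in the gas phase. It also shows a reaction energy of -33.3 kcal/mol in electronic energy between the minima at the two ends of the path at B3LYP-D3(BJ)/def2-SVP in the gas phase. The step carries a reaction energy of -42.9 kcal/mol in electronic energy between the separate, relaxed molecules of the two sides at ωB97M-V/def2-TZVP//B3LYP-D3(BJ)/def2-SVP in the gas phase. The blind forecast of -31.0 kcal/mol for the reaction energy in electronic energy between the separate, relaxed molecules of the two sides at ωB97M-V/def2-TZVP//B3LYP-D3(BJ)/def2-SVP in the gas phase proved 11.9 kcal/mol too high.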